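Let's begin at the reactant end of the path, with the anion on the left of this reaction: `COCc1cc[c:4]2c(c1)[c:1]([C:9](=[O:5])[O-:3])[n:10][o:2]2>>COCc1cc[c:4]([O-:2])c([C:1]#[N:10])c1.[C:9](=[O:5])=[O:3]`. As drawn, from left to right, this step is a Kemp decarboxylation, in which a 1,2-benzisoxazole-3-carboxylate loses carbon dioxide as the N-O bond breaks, drawn as one step. Now read the left-hand structure with me, atom by atom. You see a five-membered ring fused to a benzene ring. In that ring, O2 is bonded to N10 and to C4, and N10 is bonded to C1. C1 carries the carboxylate group through C9, and in that group O5 is drawn double-bonded to C9 while O3 bears the negative charge. The methoxymethyl group on the benzene ring carries no label on its atoms.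

Now go across the arrow. Two bonds break as drawn, C9-C1 and N10-O2. On the right, C9 has left with O3 and O5 as carbon dioxide, C1 and N10 make up the cyano group, and O2 carries the negative charge, bonded to C4 alone.

A word on the numbers: here the level is B3LYP-D3(BJ)/ma-def2-SVP (with p functions on hydrogen) in a conductor-like polarizable continuum model of acetonitrile, energies are told in electronic energy and a barrier is measured from the minimum at the reactant end of the path, save where something else is named; the geometries were optimised in that medium too. By bond order is meant the Wiberg bond order in the IAO basis, by charge the IAO charge. That leaves you three things to settle: how high the climb is, where along the way the transition state lies, and in what order these two bonds change.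

Take C9-C1 and N10-O2 and follow them along the path. 27% into the stretch of the path in which the bonds change, the electronic energy at B3LYP-D3(BJ)/ma-def2-SVP (with p functions on hydrogen) in a conductor-like polarizable continuum model of acetonitrile stands at 13.8 kcal/mol above the minimum at the reactant end of the path; C9-C1 is 1.62 Å long (bond order 0.78), N10-O2 is 1.78 Å long (0.74). Where does the transition state lie? The transition state comes at 56% of the stretch of the path in which the bonds change. How far have the bond changes come there? Judged by how far the bond changes have come at the transition state, 56% on average (under 40% early, over 60% late), the transition state is central; the per cent of the stretch says where it lies on the way, which is another measure. How high is that saddle point? The calculation gives a 20.5 kcal/mol barrier above the minimum at the reactant end of the path, in electronic energy at B3LYP-D3(BJ)/ma-def2-SVP (with p functions on hydrogen) in a conductor-like polarizable continuum model of acetonitrile. Beside it stands a 28.4 kcal/mol barrier above the minimum at the reactant end of the path, in electronic energy at ωB97M-V/def2-TZVP//B3LYP-D3(BJ)/ma-def2-SVP (with p functions on hydrogen) in a conductor-like polarizable continuum model of acetonitrile.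

Which of the two bonds has come further at that point? At the transition state, N10-O2 is further along than C9-C1. Do the two bonds change together, or one after the other? Along the path N10-O2 changes before C9-C1. And where does each reach its midpoint? N10-O2 has made half of its change by 43% of the stretch of the path in which the bonds change, and C9-C1 has made half of its change by 59% of that stretch. The path runs in one stage.

Stay with C9-C1 and N10-O2 beyond the saddle point. 76% into the stretch of the path in which the bonds change, the electronic energy at B3LYP-D3(BJ)/ma-def2-SVP (with p functions on hydrogen) in a conductor-like polarizable continuum model of acetonitrile stands at 16.2 kcal/mol above the minimum at the reactant end of the path; C9-C1 is 2.02 Å long (bond order 0.24), N10-O2 is 2.31 Å long (0.14). The path goes on beyond the point at 76% of that stretch: the energy there is still 39.3 kcal/mol above the minimum at the product end of the path. In the calculation, the step has a -23.1 kcal/mol reaction energy between the minima at the two ends of the path, in electronic energy at B3LYP-D3(BJ)/ma-def2-SVP (with p functions on hydrogen) in a conductor-like polarizable continuum model of acetonitrile.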